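Student: Which bonds change in this molecule, and how high is the barrier it has to pass?

Tutor: Look at the groups on the reacting atoms in the reaction as drawn: `COC(=O)C[C:5]1=[CH:1][CH:7]=[CH:6][C@:8]1(C)[CH:2]=O>>COC(=O)C[C@@:5]1([CH:2]=O)[CH:1]=[CH:7][CH:6]=[C:8]1C`.

As drawn, from left to right, this step is a [1,5]-sigmatropic shift of an acyl group around a cyclopentadiene ring.

The reactant has a ring of five carbons: C5, C1, C7, C6 and C8. C8 is the one ring atom with no double bond, and it is a stereocentre with four bonds to carbon. Two of these bonds lie in the ring, to its neighbours C5 and C6. The other two go to a methyl group and to a formyl group, whose carbon is C2. C2 bears one hydrogen and a doubly bonded oxygen.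

C5, the ring neighbour of C8 on one side, carries a methylene group, and that methylene links the ring to a methyl ester. The two ring double bonds are drawn at C5-C1 and C7-C6, while C1-C7 and C8-C6 are drawn single. C1, C7 and C6 each bear one hydrogen.

Now read across the arrow. C2-C5 forms, and C2-C8 breaks. One bond of each kind therefore links the formyl carbon to the ring, and the formyl group itself stays whole. C5-C1 drops to a single bond, and C7-C6 drops to a single bond. C1-C7 rises to a double bond, and C8-C6 rises to a double bond. No bond to oxygen or to hydrogen changes in this step, and the ring keeps its five carbons.

In the product, C5 is the stereocentre and the one ring atom with no double bond. It bears the formyl group beside the methylene arm of the ester, and C8 keeps the methyl group as its one substituent.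

B3LYP-D3(BJ)/def2-SVP for energies, geometries and harmonic frequencies alike, an ideal gas at 298.15 K and 1 atm; in this class one molecule passes through the saddle point, and barriers count from the reactant at its lowest located minimum.

Added here are the changes in zero-point energy and thermal enthalpy and the entropy term, which is minus the temperature times the change in entropy.

In electronic energy 14.5 kcal/mol, in free energy 12.4 kcal/mol: this reaction's correction comes to -2.1 kcal/mol.

One molecule keeps its translation and nearly all its rotation: the entropy term alone comes to -0.7 kcal/mol.

145 reactions of the class are counted: their median correction is -0.6 kcal/mol, and four of five run from -1.4 kcal/mol to +0.1 kcal/mol; here it lies under that range.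

For a further reaction of the class: its electronic barrier less 0.6 kcal/mol, margin 0.8 kcal/mol: enough in at least four of five counted reactions.

Here: 13.9 kcal/mol with the median correction, 12.4 kcal/mol by the calculation: 1.5 kcal/mol apart, outside the margin.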